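The forecaster could see the structures, the bonds that change, the level, the medium and what was asked; it could see no number of the calculation. The step as drawn is `[C@H]1(Cc2ccccn2)C(=O)/C(C[N:3](CCC[CH2:6][Br:8])C1)=C/c1ccccn1>>C1(/C([C@H](Cc2ccccn2)C[N+:3]2(CCC[CH2:6]2)C1)=O)=C\c1ccccn1.[Br-:8]`. What happens here is a displacement of bromide by an amine of the same chain, which closes a ring. In the reactant, N3 carries a chain of four carbons that ends at C6, and C6 bears Br8. The bond N3-C6 forms, C6-Br8 breaks, and Br8 leaves as bromide. N3 carries a formal positive charge in the product. The six-membered ring of the reactant is kept, and the product gains a five-membered ring that shares one atom with it.

The forecaster reasoned that N3 would attack C6 from the back and expel bromide. It thought that a neutral molecule giving an ion pair would have to pay for separating charge. Only the attraction between the ammonium centre and the departing bromide should offset that cost. The forecaster judged the closure favourable because only a few rotors would be frozen. It thought the tether could reach the back side of C6, but it expected the attack angle to bend somewhat below linear at some energy cost. The forecaster assumed that the primary carbon C6 would help. N3 was thought to be a somewhat weaker nucleophile than a simple trialkylamine because the nearby carbonyl and the unsaturated ketone system should withdraw electron density. The forecaster concluded that the intramolecular setting would remove the cost of bringing the partners together. It expected C6-Br8 to be stretched at the saddle point, and it expected N3-C6 to be clearly longer there than its final value.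

Coordinates and energies were obtained with the neural network potential OrbMol v2. Barriers start from the minimum at the start of the path, in gas-phase electronic energy, save where noted. The climb for this ring closure comes out as a 23.6 kcal/mol barrier. The blind forecast of 24.0 kcal/mol for the barrier proved 0.4 kcal/mol too high. The energy balance of the step is a -1.4 kcal/mol reaction energy, between the two end minima, with the products still together as an ion pair. The barrier rests on a single initial conformer.

Turning to the structures, GFN2-xTB yielded the bond orders, of Wiberg's kind. The transition state carries a bond order of 0.35 for N3-C6 in the transition state beside a bond order of 0.53 for C6-Br8. The reactant has C6-Br8 measuring 1.96 Å at the reactant end of the path. The computed saddle point shows C6-Br8 at 2.52 Å in the transition structure. The forecast of 2.60 Å for C6-Br8 was 0.08 Å too long. The product has N3-C6 of length 1.51 Å in the path's last minimum. The computed saddle point shows N3-C6 measuring 2.00 Å in the transition state. The guess of 2.05 Å for N3-C6 came out 0.05 Å too long. The potential aims to copy ωB97M-V/def2-TZVPD.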